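What sits on or next to the reacting atoms in `O=c1o[cH:2][cH:1][cH:3][c:7]1C(F)(F)F.c1coc([C:5]#[CH:8])c1>>O=C1O[C@H:2]2[CH:1]=[CH:3][C@:7]1(C(F)(F)F)[C:5](c1ccco1)=[CH:8]2`?

The step drawn here, read from left to right, is a Diels-Alder reaction of a 2-pyrone with an alkyne.

The pyrone `O=c1o[cH:2][cH:1][cH:3][c:7]1C(F)(F)F` is a six-membered ring of five carbons and one oxygen, with a carbonyl group in the ring. Four ring carbons form the chain C2, C1, C3, C7, and its two ends are the atoms that take up the alkyne. C2 bears one hydrogen and is bonded to the ring oxygen. C7 bears the trifluoromethyl group and no hydrogen, and it is bonded to the carbonyl carbon. C1 and C3 each bear one hydrogen.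

What does the alkyne bring? In `[CH:8]#[C:5]c1ccco1` a furan ring stands on C5, joined through the ring carbon next to the furan oxygen. C8 is the terminal carbon and bears one hydrogen.

Which bonds form? Two bonds form: C7-C5 and C2-C8. The carbon with the trifluoromethyl group is joined to the carbon with the furan ring, and the carbon next to the ring oxygen is joined to the terminal carbon.

Which bonds change order? In the pyrone, C1-C2 and C7-C3 each drop to a single bond, and C3-C1 rises to a double bond. The triple bond C5-C8 becomes a double bond.

What is new in the product `O=C1O[C@H:2]2[CH:1]=[CH:3][C@:7]1(C(F)(F)F)[C:5](c1ccco1)=[CH:8]2`? A six-membered carbon ring runs through C2, C1, C3, C7, C5 and C8, and the ester group of the pyrone now bridges it from C2 to C7. C2 bears its hydrogen, the ring oxygen, C1 and C8. C7 bears the trifluoromethyl group, the carbonyl carbon, C3 and C5.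

On geometries from B3LYP-D3(BJ)/def2-SVP throughout: electronic energies in the gas phase, with barriers from the separated molecules. 12.9 kcal/mol at B3LYP-D3(BJ)/def2-SVP, 22.8 kcal/mol at ωB97M-V/def2-TZVP: this step's barrier moves by +9.9 kcal/mol between the two. Among the 163 steps of its class computed alike the median move is +4.7 kcal/mol; between +4.0 kcal/mol and +7.1 kcal/mol lie eight of ten: this step lies over the upper end of that span. The barrier at B3LYP-D3(BJ)/def2-SVP with the class's median added came within 2.4 kcal/mol of the barrier at ωB97M-V/def2-TZVP in eight of ten or more of these steps: allow for as much on a next step of the class. For this step the sum did not come within the allowance: 17.6 kcal/mol, 5.2 kcal/mol from its barrier at ωB97M-V/def2-TZVP; without the median added the miss is 9.9 kcal/mol; this step is one of the 163 steps counted.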